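Student: What happens to the atoms in this step, and what barrier does it have?

Tutor: Begin with the groups around the reacting atoms in `C[C:4](=[O:8])[N:3](C)[SiH2:7]CC#N>>C/[C:4]([O:8][SiH2:7]CC#N)=[N:3]\C`. On the left, N3 bears a methyl group, C4 and Si7, and C4 bears a second methyl group and a double bond to O8. Si7 bears two hydrogens and a cyanomethyl group, whose methylene carbon links silicon to the cyano group. The reactant is an amide with a silyl group on its nitrogen. The step drawn here, read from left to right, is a 1,3-shift of a silyl group from nitrogen to oxygen. The bond Si7-N3 breaks and the new bond Si7-O8 forms, so the silyl group now stands on O8. N3-C4 rises to a double bond and C4-O8 drops to a single bond, and N3 now bears its methyl group and that double bond to C4. Electronic energies in the gas phase, barriers from the reactant at its lowest located minimum; both levels on geometries from B3LYP-D3(BJ)/def2-SVP. -0.5 kcal/mol: by so much this step's barrier moves from B3LYP-D3(BJ)/def2-SVP, 12.2 kcal/mol, to B3LYP-D3(BJ)/def2-TZVP, 11.7 kcal/mol. The 185 steps of its class computed alike show -0.5 kcal/mol in the median for that change, eight of ten between -0.9 kcal/mol and -0.2 kcal/mol: this step lies inside that span. Take the barrier at B3LYP-D3(BJ)/def2-SVP of a next step computed alike and add the median of its class; the barrier at B3LYP-D3(BJ)/def2-TZVP should lie within 0.4 kcal/mol of that: the sum lay that near in eight of ten or more of the steps counted. If nothing is added, this step's barrier at B3LYP-D3(BJ)/def2-SVP is 0.5 kcal/mol off the one at B3LYP-D3(BJ)/def2-TZVP; once the median is added the distance is 0.0 kcal/mol (the sum: 11.7 kcal/mol): within the allowance. The 185 steps counted include this step.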